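Look at the starting molecule with me: `C/[N:9]=[CH:8]\[O:3][CH:5]=[O:7]`. What sits on the reacting atoms? C8 is the carbon of a carbon-nitrogen double bond; its partner N9 carries a methyl group. C8 also bears the hydrogen H8 and the oxygen O3. That oxygen leads on to the formyl carbon C5, and C5 carries its own hydrogen and the carbonyl oxygen O7.

Now look at the products, `C[N+:9]#[C-:8]` and `[OH:7][CH:5]=[O:3]`. What has to happen? C8 gives up both of its substituents. C8-H8 breaks, C8-O3 breaks, and O7-H8 forms, so the hydrogen ends up on what was the carbonyl oxygen. In the drawn structures N9 takes a positive formal charge and C8 a negative one, and the acid leaves as a molecule of its own. Count the atoms that take part at the saddle point, H8, C8, O3, C5 and O7: they form a ring of five.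

Here is the whole step once again: `C/[N:9]=[CH:8]\[O:3][CH:5]=[O:7]>>C[N+:9]#[C-:8].[OH:7][CH:5]=[O:3]`.

How high is the climb, and how much does the number move when the level is changed? You need a convention before any energy, and it is this: barriers are counted from the minimum at the reactant end of the path; unless something else is named they are given in electronic energy, in the gas phase, at B3LYP-D3(BJ)/def2-SVP. The saddle point and the minima on both sides were optimised at that level, and every other level is a single point on those structures.

Start with the geometry's own level, where the calculation gives a barrier of 33.5 kcal/mol in electronic energy above the minimum at the reactant end of the path at B3LYP-D3(BJ)/def2-SVP in the gas phase. For the products' side it gives a reaction energy in electronic energy between the minima at the two ends of the path at B3LYP-D3(BJ)/def2-SVP in the gas phase that comes to 9.7 kcal/mol.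

What do you get with the dispersion term left off? The calculation gives a barrier of 33.6 kcal/mol in electronic energy above the minimum at the reactant end of the path at B3LYP/def2-SVP//B3LYP-D3(BJ)/def2-SVP in the gas phase. Set against the starting value, in electronic energy in the gas phase, the change from B3LYP-D3(BJ)/def2-SVP to B3LYP/def2-SVP//B3LYP-D3(BJ)/def2-SVP moves the barrier, counted from the minimum at the reactant end of the path, by 0.1 kcal/mol, which counts as about the same.

Next comes another name in the list. There the calculation gives a barrier of 36.6 kcal/mol in electronic energy above the minimum at the reactant end of the path at M06-2X/def2-TZVP//B3LYP-D3(BJ)/def2-SVP in the gas phase. As for the shift, in electronic energy in the gas phase, the change from B3LYP-D3(BJ)/def2-SVP to M06-2X/def2-TZVP//B3LYP-D3(BJ)/def2-SVP raises the barrier, counted from the minimum at the reactant end of the path, by 3.1 kcal/mol. Beside it stands a reaction energy in electronic energy between the minima at the two ends of the path at M06-2X/def2-TZVP//B3LYP-D3(BJ)/def2-SVP in the gas phase that comes to 7.5 kcal/mol.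

One level is left. For the reaction as a whole the calculation gives a reaction energy in electronic energy between the minima at the two ends of the path at ωB97M-V/def2-TZVP//B3LYP-D3(BJ)/def2-SVP in the gas phase that comes to 7.0 kcal/mol. For the climb it gives a barrier of 34.4 kcal/mol in electronic energy above the minimum at the reactant end of the path at ωB97M-V/def2-TZVP//B3LYP-D3(BJ)/def2-SVP in the gas phase. And the shift? Here in electronic energy in the gas phase, the change from B3LYP-D3(BJ)/def2-SVP to ωB97M-V/def2-TZVP//B3LYP-D3(BJ)/def2-SVP moves the barrier, counted from the minimum at the reactant end of the path, by 1.0 kcal/mol, which counts as about the same.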